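`Clc1ccc([C:6]#[N+:9][S-:1])cc1.C[C:4]#[CH:2]>>C[c:4]1[s:1][n:9][c:6](-c2ccc(Cl)cc2)[cH:2]1`

`Clc1ccc([C:6]#[N+:9][S-:1])cc1.OC[C:4]#[CH:2]>>OC[c:4]1[s:1][n:9][c:6](-c2ccc(Cl)cc2)[cH:2]1`

Each of the two reactions drawn here, read from left to right, is a 1,3-dipolar cycloaddition of a nitrile sulfide to an alkyne.

The single change between the two structures lies on C4 of the alkyne: the methyl member carries a methyl group there, and the hydroxymethyl member carries a hydroxymethyl group. C4 is itself a reacting atom, and the changed group sits directly on it. The alkyne is propyne in the methyl member and propargyl alcohol in the hydroxymethyl member; its other alkyne carbon, C2, bears a hydrogen atom in both. The nitrile sulfide is the same molecule in both members: C6 is triple-bonded to N9 and carries a para-chlorophenyl ring, N9 bears a positive formal charge, and the terminal S1 bears a negative one. Two bonds form in each reaction, C6-C2 and S1-C4, and none is drawn as breaking. C6-N9 and C2-C4, each drawn as a triple bond in its reactant, stay in the product as ring bonds between the same atoms. Each product is an isothiazole, a five-membered ring with sulfur and nitrogen as neighbours. Its ring runs S1, N9, C6, C2, C4, with the para-chlorophenyl ring on C6 and the methyl or hydroxymethyl group on C4.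

The zero of both barriers is the separated molecules; one set of geometries, from B3LYP-D3(BJ)/def2-SVP, serves both kinds of energy, and the harmonic frequencies come from there too; two barriers that lie 1.0 kcal/mol or less apart count as too close to call; all barriers here come from one level, B3LYP-D3(BJ)/def2-SVP, in the gas phase; 298.15 K and 1 atm, ideal gas, are the conditions of the free energies; at the saddle point the two molecules move as one: of two molecules' translation and rotation only one molecule's is left, and the free energy counts that loss where the electronic energy does not.

In electronic energy one finds a barrier of 7.8 kcal/mol for the methyl member and of 5.2 kcal/mol for the hydroxymethyl member: the two lie 2.6 kcal/mol apart, and the hydroxymethyl member has the lower barrier.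

In free energy the calculation gives 19.1 kcal/mol for the methyl member and 17.5 kcal/mol for the hydroxymethyl member: the two lie 1.6 kcal/mol apart, and the hydroxymethyl member has the lower barrier.

From electronic energy to free energy the methyl member's barrier moves by +11.3 kcal/mol and the hydroxymethyl member's by +12.3 kcal/mol; taken as the hydroxymethyl member's barrier less the methyl member's, the gap is -2.6 kcal/mol in electronic energy and -1.6 kcal/mol in free energy, a move of 1.0 kcal/mol.

Taking the counted pairs of the class together, 343 pairs of 273 reactions, a gap moves by 0.4 kcal/mol in the median where a barrier moves by 11.8 kcal/mol (sizes alone), and by 1.0 kcal/mol or less in eight pairs of ten; the order that is called in electronic energy, in 116 pairs, stands in free energy in 84, is turned round in none and is too close to call in 32; this pair is one of those counted.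

Where a further pair of the class comes in, the estimate of the gap in free energy is the gap in electronic energy, to within 1.0 kcal/mol in eight cases of ten; the barriers themselves move at least twice as far: 11.8 kcal/mol in the median against 0.4 kcal/mol; how true the harmonic treatment is lies outside these numbers.

The gap of this pair moves by 1.0 kcal/mol, which lies within the 1.0 kcal/mol that covers eight cases of ten; and the order stands: the lower barrier is the hydroxymethyl member's in electronic energy and in free energy.

How often such an estimate holds was counted on some computed cases of the class; for further cases it may hold less often.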